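`C[C:4]#[CH:3].C1CC1[S:7][OH:8]>>C/[CH:4]=[CH:3]/[S@:7](C1CC1)=[O:8]`

`C[C:4]#[CH:3].COc1cccc([S:7][OH:8])c1>>COc1cccc([S@@:7](/[CH:3]=[CH:4]/C)=[O:8])c1`

The two reactions shown share their class: either one, taken from left to right as drawn, is a syn addition of a sulfenic acid to an alkyne over five centres, giving the vinyl sulfoxide.

The single change between the two structures is the group on S7: a cyclopropyl ring in the cyclopropyl member, a 3-methoxyphenyl ring in the 3-methoxyphenyl member. On the left-hand side of each reaction stand two molecules: propyne, whose terminal carbon C3 is triply bonded to C4, and the sulfenic acid, in which S7 carries the varied group and O8, with H8 on O8. On the right-hand side stands one molecule, the vinyl sulfoxide. Two bonds are present there that the left-hand side lacks, C4-H8 and C3-S7, and O8-H8 is gone, in both members alike. C4-C3 is drawn as a double bond on the right-hand side, and the sulfur-oxygen bond, single on the left, is drawn double on the right. The varied group stands directly on S7 on both sides, and S7 is one of the atoms whose bonds change. In the cyclopropyl member, a ring carbon is bonded to S7. In the 3-methoxyphenyl member, a ring carbon is bonded to S7, and the methoxy group stands further off, at the meta position of that ring.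

Both reaction energies are defined alike: the difference between the separate, relaxed molecules of the two sides, with the left-hand side subtracted; which member has the lower, that is the more negative, reaction energy is said only for differences above 1.0 kcal/mol; the four reaction energies are electronic energies, computed for the gas phase; the same structures, those optimised at B3LYP-D3(BJ)/def2-SVP, are used at both levels.

At B3LYP-D3(BJ)/def2-SVP, -26.3 kcal/mol is computed as the reaction energy of the cyclopropyl member, -23.9 kcal/mol as that of the 3-methoxyphenyl member; the cyclopropyl member's reaction energy is the lower of the two, by 2.4 kcal/mol.

The cyclopropyl member's reaction energy at ωB97M-V/def2-TZVP amounts to -29.3 kcal/mol, the 3-methoxyphenyl member's to -28.7 kcal/mol: too close to call, the difference being 0.6 kcal/mol.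

The 3-methoxyphenyl member's reaction energy less the cyclopropyl member's equals the energy of an exchange on paper, in which the 3-methoxyphenyl member's reaction runs forwards and the cyclopropyl member's backwards.

Between B3LYP-D3(BJ)/def2-SVP and ωB97M-V/def2-TZVP the shifts in reaction energy are -3.0 kcal/mol for the cyclopropyl member, -4.8 kcal/mol for the 3-methoxyphenyl member; that takes the difference from +2.4 kcal/mol to +0.6 kcal/mol: a change of 1.8 kcal/mol.

In this class, where 279 pairs of 200 reactions are counted, the median shift of a reaction energy is 4.4 kcal/mol in size, the median change of a difference 0.6 kcal/mol; eight in ten differences change by 1.4 kcal/mol or less; 191 pairs can be ranked at B3LYP-D3(BJ)/def2-SVP, and at ωB97M-V/def2-TZVP the ranking is unchanged in 159, reversed in none and lost, as too close, in 32; this pair is one of the pairs counted for the class.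

For one more pair from the class, the difference at B3LYP-D3(BJ)/def2-SVP is kept as the estimate at ωB97M-V/def2-TZVP, with 1.4 kcal/mol either way covering eight cases out of ten; the lower member stays the lower in 159 of 191 pairs that can be ranked; one reaction energy alone shifts by 4.4 kcal/mol in the median, at least double the 0.6 kcal/mol of a difference; the counts compare one setting with the other and give no verdict on either level.

In this pair the difference changes by 1.8 kcal/mol, outside the rule's 1.4 kcal/mol; the ranking that can be given at B3LYP-D3(BJ)/def2-SVP, with the cyclopropyl member lower, is too close to call at ωB97M-V/def2-TZVP.

How often such an estimate holds was counted on some computed cases of the class; for further cases it may hold less often.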